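`CC[c:2]1o[cH:9][cH:8][cH:5]1.NC(=O)[CH:1]=[CH2:3]`

Question: what does exchanging the ethyl group on C2 for a methoxy group do to the barrier and to the transition state of this ring-forming addition?

The single change is the group on C2: `CC[c:2]1[cH:5][cH:8][cH:9]o1` carries an ethyl group there, `CO[c:2]1[cH:5][cH:8][cH:9]o1` a methoxy group. Everything else is identical, the other reactant `[CH2:3]=[CH:1]C(N)=O` included. In both reactions two bonds form, C2-C1 and C9-C3. C5-C8 rises to a double bond, while C2-C5, C8-C9 and C1-C3 each drop to a single bond. The varied group therefore sits directly on a reacting atom, one that gains a bond to C1. C9, the other carbon bonded to the ring oxygen, carries a hydrogen in both reactants. In both members the reacting atoms form a ring of six atoms at the transition state, which is exo and has the amide carbonyl group s-cis to the C1-C3 double bond.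

Three things are open. How high is each barrier? How far has each new bond come at the transition state? Where does each step end?

What follows is electronic energy at ωB97M-V/def2-TZVP on geometries from B3LYP-D3(BJ)/def2-SVP in the gas phase wherever nothing else is named, with each barrier counted from the separated molecules. In the calculation, from the ethyl member to the methoxy member the barrier in electronic energy above the separated molecules at ωB97M-V/def2-TZVP//B3LYP-D3(BJ)/def2-SVP in the gas phase goes down by 2.2 kcal/mol, from 18.0 kcal/mol to 15.8 kcal/mol. On the same structures, the barrier in electronic energy above the separated molecules at B3LYP-D3(BJ)/def2-SVP in the gas phase for the ethyl member, 14.2 kcal/mol, is higher than that for the methoxy member, 10.3 kcal/mol.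

Now the transition states. By bond order is meant the Wiberg bond order in the IAO basis, at B3LYP-D3(BJ)/def2-SVP. The group stands on C2. The bond to ask about next is therefore C2-C1, and the question is how far it has come in each member. In the optimised structures, the share of its change in bond order that C2-C1 has made at the transition state of the methoxy member, 19%, is smaller than that at the transition state of the ethyl member, 31%.

Which of the two new bonds is further along within each member? At the transition state of the ethyl member, C9-C3 is further along than C2-C1, and at the transition state of the methoxy member, C9-C3 is further along than C2-C1. Turning to C9-C3 and to the pair of bonds, the two members are about the same in the mean share of their change in bond order that the two forming bonds have made and the share of its change in bond order that C9-C3 has made, all at the transition state.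

How evenly do the two bonds change? The computed structures give this answer: the synchronicity at the transition state of the methoxy member, 0.49, is smaller than that at the transition state of the ethyl member, 0.70.

The step ends at the bicyclic products `CC[C@]12C=C[C@H](C[C@H]1C(N)=O)O2` and `CO[C@@]12C=C[C@@H](C[C@@H]1C(N)=O)O2`, and for these the calculation finds that the reaction energy in electronic energy between the separate, relaxed molecules of the two sides at ωB97M-V/def2-TZVP//B3LYP-D3(BJ)/def2-SVP in the gas phase for the ethyl member, -16.9 kcal/mol, is higher than that for the methoxy member, -19.4 kcal/mol.

Does the barrier go along with the share of its change that C2-C1 has made?

In this pair the lower barrier in electronic energy above the separated molecules at ωB97M-V/def2-TZVP//B3LYP-D3(BJ)/def2-SVP in the gas phase goes with the smaller share of its change in bond order that C2-C1 has made at the transition state.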